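A: Start with what is drawn. The reactant is `C=C/[C:3](C)=[CH:9]/[N:6]=C(/C)O`. C3 carries a methyl group and a vinyl group and is double-bonded to C9. C9 bears one hydrogen and is bonded to N6. N6 is double-bonded to a carbon that holds a methyl group and a hydroxyl group.

B: And the product?

A: It is `[H]/[O+]=C(/C)[N:6]1[CH-:9][C@@:3]1(C)C=C`. C3, C9 and N6 make up a three-membered ring as drawn. C9 has a formal negative charge, and the protonated oxygen has a formal positive one.

B: Which bonds have to change?

A: C3-N6 forms. C3-C9 drops to a single bond, as does the bond from N6 to the hydroxyl-bearing carbon, and that carbon's bond to oxygen rises to a double bond. The labelled reaction is `C=C/[C:3](C)=[CH:9]/[N:6]=C(/C)O>>[H]/[O+]=C(/C)[N:6]1[CH-:9][C@@:3]1(C)C=C`.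

B: What would one say from the structures alone?

A: The forecaster reasoned that the closure would give up the conjugation running from the vinyl group through to the hydroxyl-bearing carbon. It thought that a small ring with separated charges should lie very high above the neutral reactant. The forecaster argued that the methyl and vinyl groups on C3 would do nothing for a carbanion at C9. The barrier was therefore expected to be that of a costly closure which separates charge.

B: And the position of the transition state?

A: The forecaster inferred that a product so high should pull the transition state toward itself, so that it would be late. It expected no hidden intermediate, and it pictured bond formation and charge separation as one continuous stage.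

B: Then let us walk along the path. Conventions, please.

A: For the energies, barriers are counted from the minimum at the reactant end of the path; unless something else is named they are given in electronic energy, in the gas phase, at B3LYP-D3(BJ)/def2-SVP. For the bonds, by bond order is meant the Wiberg bond order in the IAO basis.

B: Where do C3 and N6 stand on the way up?

A: The quantity to watch is the distance across the ring: at 26% of the stretch of the path in which the bonds change the electronic energy at B3LYP-D3(BJ)/def2-SVP in the gas phase is 66.8 kcal/mol above the minimum at the reactant end of the path, with C3-N6 at 2.05 Å (bond order 0.16).

B: Now look at the same pair of atoms at the top of the profile.

A: There, at 68% of that stretch the energy is 83.7 kcal/mol, with C3-N6 at 1.75 Å (bond order 0.57).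

B: So how high is the climb?

A: The calculation finds a barrier in electronic energy above the minimum at the reactant end of the path at B3LYP-D3(BJ)/def2-SVP in the gas phase that comes to 83.7 kcal/mol. Single points on the same geometries yield a barrier in electronic energy above the minimum at the reactant end of the path at ωB97M-V/def2-TZVP//B3LYP-D3(BJ)/def2-SVP in the gas phase that comes to 85.7 kcal/mol.

B: How does the estimate of the height stand against that?

A: The blind forecast of 55.0 kcal/mol for the barrier in electronic energy above the minimum at the reactant end of the path at B3LYP-D3(BJ)/def2-SVP in the gas phase lies 28.7 kcal/mol under the calculated value.

B: What about the place of the saddle point?

A: The blind forecast that the transition state would be late holds: judged by how far the bond changes have come, the transition state is late.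

B: That leaves the shape of the profile.

A: On that count, the forecast that the path would run in one stage holds: the path runs in one stage.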